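I start with the frontier orbitals of the two reactants, where partner A is `CN/[C:2]([NH2:4])=[NH+:3]/[NH-:1]`, which bears N1, C2, N3, N4 and H4, and partner B is `[CH2:5]=[N:8]C`, which bears C5 and N8. The calculation places the HOMO of partner A at -3.8 eV at B3LYP-D3(BJ)/def2-SVP and the HOMO of partner B at -6.9 eV at B3LYP-D3(BJ)/def2-SVP. The empty orbitals are the LUMO of partner A at 0.7 eV at B3LYP-D3(BJ)/def2-SVP and the LUMO of partner B at -0.3 eV at B3LYP-D3(BJ)/def2-SVP. Pairing them across, the gap from the HOMO of partner B to the LUMO of partner A at B3LYP-D3(BJ)/def2-SVP, 7.5 eV, is larger than the gap from the HOMO of partner A to the LUMO of partner B at B3LYP-D3(BJ)/def2-SVP, 3.5 eV.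

Now the step as drawn: `C[N:8]=[CH2:5].CN/[C:2]([NH2:4])=[NH+:3]/[NH-:1]>>[H]/[N:4]=[C:2](\NC)[NH:3][NH:1][N:8](C)[CH3:5]`. Reading the labels, two bonds form, N8-N1 and C5-H4, and one breaks, N4-H4. The hydrogen H4 leaves N4 and ends up on C5, the methylene end of partner B, and N8 keeps its methyl group. N1 carries the formal negative charge and N3 the formal positive one, and C2 also bears a nitrogen with a methyl group. In the product N3, N1 and N8 form a chain of three nitrogens. C5-N8 drops to a single bond, C2-N4 rises to a double bond, and N3-C2 drops to a single bond.

That raises some plain questions. Do the new nitrogen bond and the hydrogen move belong to one event? Which bond has come furthest at the top? Which way does charge flow? What does each partner pay to get into shape?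

The saddle point shows N8-N1 at 1.91 Å and C5-H4 at 1.57 Å and N4-H4 at 1.17 Å at the transition state. The bond that has to break starts from an N4-H4 distance of 1.03 Å at the reactant end of the path, and the new bonds finish at an N8-N1 distance of 1.41 Å at the product end of the path and a C5-H4 distance of 1.10 Å. To gauge progress, note that by bond order is meant the Wiberg bond order in the IAO basis, by charge the IAO charge, at B3LYP-D3(BJ)/def2-SVP. N8-N1 has covered 53% of the way to its product bond order at the transition state, and at the transition state, N8-N1 is further along than C5-H4. For the hydrogen's two bonds, C5-H4 has covered 31% of the way to its product bond order at the transition state, and N4-H4 has covered 29% of the way to its product bond order. On average the three forming and breaking bonds stand at 37% of their change in bond order, and this is an early transition state. As for the number of events, the path has a single stage.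

The motion across the top is a single imaginary frequency of 1151i cm-1. In that motion, C5-H4 makes up 56% of the stretching of the three forming and breaking bonds in the imaginary mode, and N4-H4 makes up 42% of the stretching of the three forming and breaking bonds in the imaginary mode.

Back to the orbitals and the direction of flow: partner A has given up 0.32 e of charge at the transition state, and partner B has taken up 0.32 e of charge at the transition state.

Now the cost. From here on, energies are given in electronic energy at ωB97M-V/def2-TZVP//B3LYP-D3(BJ)/def2-SVP in the gas phase, unless something else is named, and a barrier is counted from the separated molecules. For the bending of the two molecules, the electronic distortion energy of partner A at B3LYP-D3(BJ)/def2-SVP in the gas phase, 21.7 kcal/mol, is larger than that of partner B, 18.1 kcal/mol. Against that stands an electronic interaction energy of -10.5 kcal/mol between the two distorted partners at the transition state at B3LYP-D3(BJ)/def2-SVP in the gas phase. The 21.7 kcal/mol of electronic energy to distort partner A, the 18.1 kcal/mol of electronic energy to distort partner B and the electronic interaction energy of -10.5 kcal/mol between them add up to the barrier of 29.3 kcal/mol in electronic energy above the separated molecules at B3LYP-D3(BJ)/def2-SVP in the gas phase. The step itself has to clear a barrier in electronic energy above the separated molecules at ωB97M-V/def2-TZVP//B3LYP-D3(BJ)/def2-SVP in the gas phase that comes to 39.9 kcal/mol.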